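`C/[N+:1]([O-:9])=[CH:2]/c1cccc(Cl)c1.CC(=O)[C:5]#[CH:7]`

In the nitrone, N1 carries a methyl group and O9, and it is joined by a double bond to C2. N1 is drawn with a formal positive charge, O9 with a formal negative charge. C2 holds one hydrogen and a phenyl ring with chlorine in the meta position. In the alkyne, C5 holds an acetyl group and C7 holds one hydrogen, and the two are joined by a triple bond. The step as drawn is `C/[N+:1]([O-:9])=[CH:2]/c1cccc(Cl)c1.CC(=O)[C:5]#[CH:7]>>CC(=O)[C:5]1=[CH:7][O:9][N:1](C)[C@@H:2]1c1cccc(Cl)c1`. As drawn, from left to right, this step is a 1,3-dipolar cycloaddition of a nitrone to an alkyne.

Two bonds form, C2-C5 and O9-C7. C2-C5 joins the carbon that bears the aryl ring to the carbon that bears the acetyl group, and O9-C7 joins the negatively charged oxygen to the carbon that bears hydrogen. C2-N1 drops to a single bond. C5-C7 is a double bond in the product as drawn. N1 and O9 stay bonded to each other in the drawing, and the methyl group stays on N1. The bonds inside the aryl ring and the acetyl group are drawn alike on both sides. The drawn product has a ring of five atoms, N1, C2, C5, C7 and O9, with no formal charge left on N1 or O9. C2 there carries hydrogen, the aryl ring, N1 and C5, and the acetyl group stays on C5, next to C2 in the ring.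

For the energies that come next, unless the sentence names something else, read every energy as electronic energy at B3LYP-D3(BJ)/def2-SVP in the gas phase and every barrier as measured from the complex of the two partners. Throughout, by bond order is meant the Wiberg bond order in the IAO basis.

Where does the transition state lie? The transition state is reached at 36% of the stretch of the path in which the bonds change. Along the path the bonds change in one stage. Is that position early or late? Early or late is judged here by the bond orders: on average the two forming bonds have come 33% of their way at the transition state (early under 40%, late over 60%), which makes it early; the place on the way, in per cent of the stretch, is a second measure. The atoms to look at there are C2, C5, O9 and C7, and at 36% of the stretch of the path in which the bonds change, the electronic energy at B3LYP-D3(BJ)/def2-SVP in the gas phase is 15.6 kcal/mol above the complex of the two partners, with C2-C5 at 2.32 Å (bond order 0.26), O9-C7 at 1.89 Å (0.45).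

How high is the barrier? The calculation gives a barrier of 15.6 kcal/mol in electronic energy above the complex of the two partners at B3LYP-D3(BJ)/def2-SVP in the gas phase. Beside it stands a barrier of 17.4 kcal/mol in electronic energy above the complex of the two partners at ωB97M-V/def2-TZVP//B3LYP-D3(BJ)/def2-SVP in the gas phase.

Beyond the transition state, the atoms C2, C5, O9 and C7 are again those to look at, and at 75% of the stretch of the path in which the bonds change, the electronic energy at B3LYP-D3(BJ)/def2-SVP in the gas phase is 18.3 kcal/mol below the complex of the two partners, with C2-C5 at 1.72 Å (bond order 0.84), O9-C7 at 1.42 Å (1.00). From the point at 75% of that stretch the energy has 23.3 kcal/mol yet to fall to the minimum at the product end of the path. The whole path comes to a reaction energy of -41.6 kcal/mol in electronic energy between the minima at the two ends of the path at B3LYP-D3(BJ)/def2-SVP in the gas phase.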